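`COC[C:8]1([C:6](=O)[N:2]=[N+:9]=[N-:5])CC1`

C8-N2 forms, C8-C6 breaks and N2-N9 breaks; C6-N2 rises to a double bond and N9-N5 rises to a triple bond. On the drawing, C8 moves its attachment from C6 to N2, and N9 and N5 leave as a nitrogen molecule.

The starting material is `COC[C:8]1([C:6](=O)[N:2]=[N+:9]=[N-:5])CC1`. Its ring is a cyclopropane, three carbons in all. One ring carbon, C8, carries both substituents, so it has no hydrogen. The other two ring carbons are methylene groups, bonded to each other and to C8. One substituent is a methoxymethyl group, joined to C8 through its methylene carbon, with the ether oxygen next and a methyl group at the end. The other substituent is a carbonyl azide: C6 bears the carbonyl oxygen and N2, and N2 starts the azide chain of N2, N9 and N5, drawn with a positive charge on N9 and a negative charge on N5. In that chain, N2 is the nitrogen that stays in the organic molecule; N9 and N5 are the two that go.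

The organic product is `COC[C:8]1([N:2]=[C:6]=O)CC1`, an isocyanate. Its chain runs from C8 through N2 to C6, and the carbonyl oxygen is still on C6, now at the end of that chain. The methoxymethyl group is still on C8, and the cyclopropane ring is intact, with its two methylene groups unchanged. The other product is `[N:9]#[N:5]`, made of N9 and N5 alone. The reaction has one starting molecule and two products, and no other reagent takes part. No hydrogen atom changes place.

A card of this reaction's class is counted over 58 reactions that we have computed ourselves, each with a path that joins its two ends; each is, as drawn, a Curtius rearrangement; all of them start from an acyl azide in which a tertiary carbon shifts (Curtius). At ωB97M-V/def2-TZVP//B3LYP-D3(BJ)/def2-SVP in the gas phase, all energies are electronic; a barrier counts from the minimum at the reactant end of the path. On the card the middle eight tenths of the barriers run from 28.1 kcal/mol to 31.1 kcal/mol, around a median of 29.3 kcal/mol. Tried on its own members, each left out in turn, the median of the others misses the calculated barrier by 1.0 kcal/mol on the mean; 95% of these estimates lie within two kcal/mol. The card's estimate for this reaction, made without it, comes to 29.3 kcal/mol. The calculation gives a barrier of 31.2 kcal/mol. Against the card's middle eight tenths this barrier lies at the span's upper edge. The estimate came out 1.9 kcal/mol too low, a miss larger than the card's mean error of 1.0 kcal/mol. At the saddle point, for C8-N2 the card's middle eight tenths run from 2.16 Å to 2.27 Å, the card's estimate is 2.23 Å, the calculated length 2.17 Å; for C8-C6 the card's middle eight tenths run from 1.57 Å to 1.67 Å, the card's estimate is 1.63 Å, the calculated length 1.57 Å; for N2-N9 the card's middle eight tenths run from 1.77 Å to 1.81 Å, the card's estimate is 1.79 Å, the calculated length 1.81 Å. As judged by how far its bonds have changed, the saddle point is early.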